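How high is the barrier for this step? We put the drawing on the board and read it before we touch any energy.

`CC1(C)C/C=C(/C=O)CC[C@@H]2[C@@H]1C[C:3](=[O:7])[C@@]2(C)[OH:2].[RuH:1]<-1<-2<-3<-4<-56(<-[NH2:4]CC[N:8]6S(=O)(=O)c6ccc(cc6)C)<-[cH]6[cH]5[c]4([cH]1[cH]3[c]62C)C(C)C>>CC1(C)C/C=C(/C=O)CC[C@@H]2[C@@H]1C[C@H:3]([OH:7])[C@@]2(C)[OH:2].[Ru:1]1<-2<-3<-4<-5<-6(<-[c]7([cH]6[cH]5[c]2([cH]3[cH]47)C)C(C)C)[N:8](CC[NH:4]1)S(=O)(=O)c1ccc(cc1)C`

The neural network potential OrbMol v2 provided both energies and geometries. We begin on the metal side of the board. An arrow marks a ligand atom that lends electrons to the metal, and neighbouring carbons with arrows are held side-on as one unit. The ligands of Ru1 at the start include cymene and a tosylated ethylenediamine. Ru1 also carries the hydride H1, the amine nitrogen N4 carries the proton H4, and the sulfonamide nitrogen N8 is bonded to Ru1 as well. The other partner is a ketone: C3 is double-bonded to O7 in a five-membered ring fused to an eight-membered ring. The ring carbon bonded to C3 bears a methyl group and a hydroxyl group, and that hydroxyl holds H2. The eight-membered ring carries an unsaturated aldehyde, which stands unchanged from one side of the drawing to the other. By the drawing, C3-H1 and O7-H4 form while Ru1-H1 and N4-H4 break. The step is the reduction of a carbonyl group by a ruthenium hydride and the amine bound beside it. The product side shows a diol on the five-membered ring, with the configuration at C3 fixed, and a ruthenium amido complex.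

The drawing leaves us some questions. Do the partners stay in contact at the ends? Do H1 and H4 travel in step? Where does H2 go? Is there a stopping place on the way?

At the start and at the end the two molecules form a single complex. No bond lengths are given for the start and the end, as too few were checked. We take the hydride first. C3-H1 is 1.21 Å at the top, and Ru1-H1 stands at 1.91 Å at the top. Then we take the proton. N4-H4 stands at 1.18 Å at the top, and at the top O7-H4 measures 1.32 Å. The hydride still bridges metal and carbon at the saddle point, nearer to carbon, while the proton is on the move. The frame around them comes next. O7-C3 comes to 1.33 Å at the top, and Ru1-N4 is 2.09 Å at the top. We add the angles to the board. At the top the angle Ru1-H1-C3 comes to 147°, and at the top the angle N4-H4-O7 comes to 166°. The distance H2···N8 passes from 2.0 Å through 3.5 Å at the top to 4.6 Å. The path runs through to the alcohol, and it is less sure that no ion pair, with the hydride alone moved, lies on the way behind a saddle point of its own.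

Now we come to the energies. OrbMol v2 imitates ωB97M-V/def2-TZVPD, and a small network taught at this level on like steps corrected its electronic energies. Electronic energies hold no zero-point energy, while a hydrogen moves in this step. Gas-phase electronic energy is meant, counted from the starting form. Our opening question gets a 15.8 kcal/mol barrier as its answer. The start is one located arrangement of the partners, in one conformer, which need not be the lowest. Counted from the start, the final form is 2.8 kcal/mol higher.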